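Which bonds change in the step `CN=[C:8]=[N:6]C.FC(F)[C:1](=[O:5])[OH:7]>>C/N=[C:8](/[NH:6]C)[O:5][C:1](C(F)F)=[O:7]`, and what stands at the reacting atoms on each side?

The bonds N6-H7 and C8-O5 have to be made, and the bond O7-H7 has to be broken. As drawn, from left to right, this step is an addition of a carboxylic acid to a carbodiimide over a ring of six, giving the O-acylisourea.

Two neutral molecules stand on the left, and no atom in either is drawn with a formal charge. The carbodiimide has the carbon C8 between two nitrogens, N6 and an unlabelled one, with a double bond to each, and each nitrogen carries a methyl group. The acid is difluoroacetic acid: its carboxyl carbon C1 bears the difluoromethyl group, the doubly bonded O5 and the hydroxyl oxygen O7, which holds H7.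

One molecule stands on the right. H7 passes from O7 to N6, and N6-C8 drops to a single bond, giving N6 three neighbours: H7, its methyl group and C8. C8 also bears O5 through the new bond and has a double bond to the unlabelled nitrogen with its methyl group. O5-C1 drops to a single bond, and C1-O7 rises to a double bond. In the product, C1 bears O7 as its carbonyl oxygen, O5 as the link to C8, and the difluoromethyl group.

A reaction energy is the difference between the separate, relaxed molecules of the two sides; the comparison is of electronic energies in the gas phase; one set of geometries, optimised at B3LYP-D3(BJ)/def2-SVP, serves both levels. This step's reaction energy is -21.2 kcal/mol at B3LYP-D3(BJ)/def2-SVP and -19.0 kcal/mol at ωB97M-V/def2-TZVP, a shift of +2.2 kcal/mol. Over 49 counted steps of this class, the same change of level shifts the reaction energy by +2.3 kcal/mol in the median, by +2.0 kcal/mol to +3.1 kcal/mol in eight of ten; among those counted, this step lies inside that span. Given a further step of the class, add 2.3 kcal/mol to the value at B3LYP-D3(BJ)/def2-SVP, and the result estimates its reaction energy at ωB97M-V/def2-TZVP, give or take 0.8 kcal/mol, that span's farthest reach from its median; it is the shift's spread that the margin measures: how near either level comes to the true value is another matter. Worked on this step, -21.2 kcal/mol plus 2.3 kcal/mol makes -18.9 kcal/mol, where ωB97M-V/def2-TZVP gives -19.0 kcal/mol; the difference, 0.1 kcal/mol, is inside the margin.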